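Question: follow the step `COc1ccccc1[C:6]1=[C:7](C)[CH2:3][S@@:8](=O)[O:5][CH2:9]1>>COc1ccccc1[C:6]([C:7](C)=[CH2:3])=[CH2:9].O=[S:8]=[O:5]` along its path, and state how high its barrier stands and how its bonds change.

Answer: two bonds have to break, C3-S8 and C9-O5, and none has to be made between atoms that start unbonded. The other bonds change their drawn order: C3-C7 rises to a double bond, C6-C9 rises to a double bond, C7-C6 drops to a single bond, and O5-S8 rises to a double bond. The reactant `COc1ccccc1[C:6]1=[C:7](C)[CH2:3][S@@:8](=O)[O:5][CH2:9]1` is a ring of six atoms, read round as C6, C7, C3, S8, O5, C9, with the double bond between C6 and C7. C3 and C9 are the two methylene carbons, the one bonded to S8, the other to O5. S8 also carries a second oxygen outside the ring. C6 bears the methoxyphenyl group and C7 the methyl group, and both groups stay in place in the diene `[CH2:3]=[C:7](C)[C:6](=[CH2:9])c1ccccc1OC`. Its chain of four carbons runs C9, C6, C7, C3. S8 leaves with its two oxygens as `O=S=O`.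

The step drawn here, read from left to right, is a retro-hetero-Diels-Alder loss of sulfur dioxide from a sultine to a diene.

What the drawing leaves open is the height of the barrier, the place of the transition state on the path, and the order in which the two bonds go. Energies are given in electronic energy at B3LYP-D3(BJ)/def2-SVP in the gas phase, unless something else is named, and a barrier is counted from the minimum at the reactant end of the path. Throughout, the bond orders are of Wiberg's kind, in the IAO basis.

The atoms to watch are C3, S8, C9 and O5, the ends of the two bonds that go. 1% into the stretch of the path in which the bonds change, the electronic energy at B3LYP-D3(BJ)/def2-SVP in the gas phase stands at 3.7 kcal/mol above the minimum at the reactant end of the path; C3-S8 is 1.99 Å long (bond order 0.74), C9-O5 is 1.46 Å long (0.90).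

At the transition state the reacting atoms form a ring of six atoms, and its shape is exo. Where does the transition state lie? The transition state lies at 40% of the stretch of the path in which the bonds change. How high does it stand? The path has a barrier of 18.6 kcal/mol in electronic energy above the minimum at the reactant end of the path at B3LYP-D3(BJ)/def2-SVP in the gas phase. Beside it stands a barrier of 24.1 kcal/mol in electronic energy above the minimum at the reactant end of the path at ωB97M-V/def2-TZVP//B3LYP-D3(BJ)/def2-SVP in the gas phase. How far have the two breaking bonds moved at that point? The two breaking bonds have made 54% of their change in bond order at the transition state, on average: by that measure (under 40% early, over 60% late) it is central; where it lies on the way, in per cent of the stretch, is another measure.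

Do C9-O5 and C3-S8 change together or one after the other? Along the path C9-O5 and C3-S8 change together. In figures, C9-O5 is half changed at 37% of the stretch of the path in which the bonds change, and C3-S8 is half changed at 39% of that stretch. Along the path the bonds change in one stage.

The same two bonds, C3-S8 and C9-O5, come up again on the product side of the transition state. 73% into the stretch of the path in which the bonds change, the electronic energy at B3LYP-D3(BJ)/def2-SVP in the gas phase stands at 12.7 kcal/mol above the minimum at the reactant end of the path; C3-S8 is 2.56 Å long (bond order 0.18), C9-O5 is 2.40 Å long (0.10).

The point at 73% of that stretch is not the path's end: its energy stands 5.9 kcal/mol above the minimum at the product end of the path. The step has a reaction energy in electronic energy between the minima at the two ends of the path at B3LYP-D3(BJ)/def2-SVP in the gas phase that comes to 6.8 kcal/mol.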